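Student: When someone quotes a barrier for butadiene adding to this methylene anhydride, how far does that number depend on the level named beside it?

Tutor: Let us start from the two molecules as drawn. The diene is `[CH2:6]=[CH:8][CH:9]=[CH2:2]`, four carbons in a row with methylene groups C6 and C2 at the ends and C8 and C9 between them; it carries hydrogens and nothing else. Its partner is `O=C1C[C:1](=[CH2:7])C(=O)O1`, a five-membered cyclic anhydride. C1 is a ring carbon, and its double bond to the methylene carbon C7 lies outside the ring. One ring neighbour of C1 is a carbonyl carbon, the other a methylene group. C7 bears two hydrogens only.

Now read the product, `O=C1C[C@:1]2(C(=O)O1)[CH2:2][CH:9]=[CH:8][CH2:6][CH2:7]2`. C6-C7 forms and C2-C1 forms. C6-C8 and C9-C2 each drop to a single bond, and C7-C1 drops to a single bond too, while C8-C9 rises to a double bond. C1 keeps both of its anhydride ring bonds, so it ends up shared by two rings and becomes a stereocentre. At the saddle point the reacting atoms form a ring of six atoms, and the approach is exo.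

The saddle point and the minima on both sides were optimised at B3LYP-D3(BJ)/def2-SVP in the gas phase. Every other level here is a single point on those structures. Before any energy, the convention: unless something else is named, an energy here is an electronic energy at B3LYP-D3(BJ)/def2-SVP in the gas phase, and a barrier is counted from the separated molecules.

Two things are open. What does going from the level of the geometries to each other level do to the height of the climb? And how high does it then stand at each?

The shifts come ahead of the heights, starting with the levels whose names share the same functional. Set against B3LYP-D3(BJ)/def2-SVP, B3LYP/6-31G(d)//B3LYP-D3(BJ)/def2-SVP raises the barrier, counted from the separated molecules, by 9.2 kcal/mol, both in electronic energy in the gas phase (this shift includes the effect of dropping the dispersion correction). Set against B3LYP-D3(BJ)/def2-SVP, B3LYP-D3(BJ)/def2-TZVP//B3LYP-D3(BJ)/def2-SVP raises the barrier, counted from the separated molecules, by 3.4 kcal/mol, both in electronic energy in the gas phase. Then the two levels of the other family. Set against B3LYP-D3(BJ)/def2-SVP, ωB97M-V/def2-TZVP//B3LYP-D3(BJ)/def2-SVP raises the barrier, counted from the separated molecules, by 6.7 kcal/mol, both in electronic energy in the gas phase. Set against B3LYP-D3(BJ)/def2-SVP, ωB97X-D/6-311+G(d,p)//B3LYP-D3(BJ)/def2-SVP raises the barrier, counted from the separated molecules, by 5.6 kcal/mol, both in electronic energy in the gas phase.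

Now the heights themselves, for this one saddle point: keeping the structures of the saddle point and of the minima on both sides as B3LYP-D3(BJ)/def2-SVP gave them, the barrier in electronic energy above the separated molecules in the gas phase is 9.7 kcal/mol at B3LYP-D3(BJ)/def2-SVP, 18.9 kcal/mol at B3LYP/6-31G(d), 13.1 kcal/mol at B3LYP-D3(BJ)/def2-TZVP, 16.4 kcal/mol at ωB97M-V/def2-TZVP and 15.3 kcal/mol at ωB97X-D/6-311+G(d,p).

You may also ask what the ring closure gives back. At the level of the geometries the calculation finds a -46.4 kcal/mol reaction energy in electronic energy between the separate, relaxed molecules of the two sides at B3LYP-D3(BJ)/def2-SVP in the gas phase. In the same order as above, next stands a -37.3 kcal/mol reaction energy in electronic energy between the separate, relaxed molecules of the two sides at B3LYP/6-31G(d)//B3LYP-D3(BJ)/def2-SVP in the gas phase. The third entry is a -38.8 kcal/mol reaction energy in electronic energy between the separate, relaxed molecules of the two sides at B3LYP-D3(BJ)/def2-TZVP//B3LYP-D3(BJ)/def2-SVP in the gas phase. Then comes a -47.9 kcal/mol reaction energy in electronic energy between the separate, relaxed molecules of the two sides at ωB97M-V/def2-TZVP//B3LYP-D3(BJ)/def2-SVP in the gas phase. The list closes with a -49.5 kcal/mol reaction energy in electronic energy between the separate, relaxed molecules of the two sides at ωB97X-D/6-311+G(d,p)//B3LYP-D3(BJ)/def2-SVP in the gas phase.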